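`C[N:6]([CH:8]=[O:1])[SiH:7](C)C>>C/[N:6]=[CH:8]/[O:1][SiH:7](C)C`

`C[N:6]([C:8](c1ccc(Br)cc1)=[O:1])[SiH:7](C)C>>C/[N:6]=[C:8](\c1ccc(Br)cc1)[O:1][SiH:7](C)C`

The two reactions drawn here belong to one class: read from left to right, each is a 1,3-shift of a silyl group from nitrogen to oxygen.

The single change between the two structures lies on C8: the hydrogen member carries a hydrogen atom on that carbon, the 4-bromophenyl member a benzene ring bonded to C8 through one ring carbon, with bromine on the ring carbon opposite. Each reactant is an amide, a formamide in the hydrogen member and a benzamide in the 4-bromophenyl member. Its nitrogen, N6, bears a methyl group, the carbonyl carbon C8 and a dimethylsilyl group, whose silicon, Si7, holds two methyl groups and one hydrogen atom. C8 is double-bonded to O1. In both reactions the Si7-O1 bond forms and the Si7-N6 bond breaks, the N6-C8 bond rises to a double bond and the C8-O1 bond drops to a single bond. The varied group sits on C8, which is neither end of a bond that forms or breaks; N6 and O1, two of the atoms at such bonds, are directly bonded to it. Each product is a silyl imidate: O1 carries the dimethylsilyl group, N6 keeps its methyl group and is double-bonded to C8, and C8 bears its hydrogen atom or 4-bromophenyl group unchanged.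

No lower barrier is named where the two lie within 1.0 kcal/mol; one set of geometries, from the gas phase, serves both media; a barrier means, for both members, the height above the reactant at its lowest located minimum; the barriers are told in electronic energy, all of them at B3LYP-D3(BJ)/def2-SVP.

The barriers in the gas phase are 20.0 kcal/mol for the hydrogen member and 14.2 kcal/mol for the 4-bromophenyl member; the 4-bromophenyl member's is the lower by 5.8 kcal/mol.

The hydrogen member comes to a barrier of 19.9 kcal/mol in a conductor-like polarizable continuum model of toluene, the 4-bromophenyl member to one of 14.7 kcal/mol, a gap of 5.2 kcal/mol with the 4-bromophenyl member as the lower.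

From the gas phase to the conductor-like model of toluene the hydrogen member's barrier moves by -0.1 kcal/mol and the 4-bromophenyl member's by +0.5 kcal/mol; the 4-bromophenyl member's barrier less the hydrogen member's makes a gap of -5.8 kcal/mol before the change and of -5.2 kcal/mol after, a move of 0.6 kcal/mol.

Among 244 counted pairs that 171 reactions of the class form, the sizes of the moves have these medians: 0.4 kcal/mol for a barrier, 0.1 kcal/mol for a gap; for eight of ten gaps the move is 0.3 kcal/mol or less; 162 of the pairs have a gap that is called in the gas phase: in the conductor-like model of toluene the order is kept in 155 of these, turned round in none and too close to call in 7; this pair is one of those counted.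

If a further pair of this class is in question, what the gap is in the gas phase serves as the estimate in the conductor-like model of toluene, and 0.3 kcal/mol is what eight of ten keep within; the barriers themselves move at least twice as far: 0.4 kcal/mol in the median against 0.1 kcal/mol; how true the continuum model is lies outside these numbers.

This pair's own move of the gap, 0.6 kcal/mol, lies beyond the 0.3 kcal/mol of eight in ten; and the order stands: the lower barrier is the 4-bromophenyl member's in the gas phase and in the conductor-like model of toluene.

How often such an estimate holds was counted on some computed cases of the class; for further cases it may hold less often.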